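`C[C:3]1(C)[CH:8]=[C:9](Oc2ccccc2)[CH:4]=[CH:6][S:1]1>>C[C:3](C)=[CH:8]/[C:9](Oc1ccccc1)=[CH:4]\[CH:6]=[S:1]`

`C[C:3]1(C)[CH:8]=[C:9](c2cc(F)cc(F)c2)[CH:4]=[CH:6][S:1]1>>C[C:3](C)=[CH:8]/[C:9](c1cc(F)cc(F)c1)=[CH:4]\[CH:6]=[S:1]`

The two reactions drawn here belong to one class: read from left to right, each is a six-electron ring opening of a 2H-thiopyran, in which the bond from sulfur to the saturated ring carbon breaks, to an open-chain thiocarbonyl compound with a cis middle double bond.

Same in both: the starting molecule is a six-membered ring of one sulfur and five carbons, with two ring double bonds and two methyl groups on the saturated carbon. Going round from sulfur, the ring runs S1, C6, C4, C9, C8, C3 and closes on S1. C3 is the saturated carbon that holds the methyl groups, and the double bonds are C4-C6 and C8-C9. S1-C3 breaks, and that opens the ring. No bond forms between atoms that start unconnected. The double bonds are redrawn along the chain: C8-C9 drops to a single bond, C4-C6 drops to a single bond, C3-C8 rises to a double bond, C9-C4 rises to a double bond, and S1-C6 rises to a double bond.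

The one difference is the group on C9. The phenoxy member has an oxygen there carrying an unsubstituted phenyl ring; the 3,5-difluorophenyl member has a phenyl ring joined directly through carbon, with fluorine on both meta positions. C9 is neither end of the breaking bond: C8 stands between it and C3, and C4 and C6 stand between it and S1. Each product is an open chain with the two methyl groups on the C3 end, sulfur as a thiocarbonyl on the C6 end, and the group still on C9.

A gap is called only where it is larger than 1.0 kcal/mol; every barrier below is computed at B3LYP-D3(BJ)/def2-SVP in the gas phase; no structure is optimised anew for the other kind of energy: geometries and harmonic frequencies are those of B3LYP-D3(BJ)/def2-SVP; the two barriers have the same kind of zero: the reactant at its lowest located minimum; 298.15 K and 1 atm, ideal gas, are the conditions of the free energies.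

For the phenoxy member the barrier in electronic energy is 19.0 kcal/mol, for the 3,5-difluorophenyl member it is 21.6 kcal/mol; the gap is 2.6 kcal/mol, and the lower barrier is the phenoxy member's.

In free energy one finds a barrier of 17.5 kcal/mol for the phenoxy member and of 20.1 kcal/mol for the 3,5-difluorophenyl member: the phenoxy member has the lower barrier, by 2.6 kcal/mol.

With the change of the kind of energy the phenoxy member's barrier moves by -1.5 kcal/mol and the 3,5-difluorophenyl member's by -1.5 kcal/mol: taken as the 3,5-difluorophenyl member's barrier less the phenoxy member's, the gap is +2.6 kcal/mol before the change and after, the same to the tenth.

Across 263 counted pairs of 242 reactions in this class, a single barrier moves by a median of 1.6 kcal/mol, the gap of a pair by a median of 0.2 kcal/mol, signs left aside; eight of ten gaps stay within 0.7 kcal/mol; among the 160 pairs with a called gap in electronic energy the order is the same in free energy for 150, the other way round for none and too close to call for 10; the count takes in this pair too.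

With a further pair of the class in view, the gap in free energy is usually found within 0.7 kcal/mol of the gap in electronic energy; a barrier by itself moves by 1.6 kcal/mol in the median, at least twice as far as a gap (0.2 kcal/mol); none of these numbers says how accurate the harmonic treatment is.

The gap of this pair moves by 0.0 kcal/mol, which lies within the 0.7 kcal/mol that covers eight cases of ten; the order of the two holds, with the phenoxy member the lower in electronic energy as in free energy.

How often such an estimate holds was counted on some computed cases of the class; for further cases it may hold less often.

Outside that comparison, on the same geometries, the more reliable ωB97M-V/def2-TZVP gives electronic barriers of 27.3 kcal/mol for the phenoxy member and 30.2 kcal/mol for the 3,5-difluorophenyl member.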